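`COC[C@H]1[C@H](C(=O)OC)[C@@H:9]2[C:3](=O)[O:4][C@H:7]1[CH:1]=[CH:6]2`

Read the reactant as drawn, and trust nothing else yet. The carbon ring of the reactant has six members. C9 carries the lactone carbonyl carbon C3, and C7 carries the lactone oxygen O4, so C3 and O4 form a bridge from C9 to C7. C6 stands next to C9 and C1 next to C7, and C1 and C6 share the ring's double bond. The ring carbon beside C9 bears a methyl ester group, and the ring carbon beside C7 bears a methoxymethyl group. Neither group sits on a labelled atom.

The step as drawn: `COC[C@H]1[C@H](C(=O)OC)[C@@H:9]2[C:3](=O)[O:4][C@H:7]1[CH:1]=[CH:6]2>>O=[C:3]=[O:4].COC[C@H]1[C@H](C(=O)OC)[CH:9]=[CH:6][CH:1]=[CH:7]1`.

As drawn, from left to right, this step is a retro-Diels-Alder loss of carbon dioxide from the bicyclic adduct of a 2-pyrone and an alkene.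

C9-C3 and C7-O4 break. O4-C3 rises to a double bond, C9-C6 rises to a double bond, C1-C7 rises to a double bond, and C6-C1 drops to a single bond.

What might one make of this from the structures alone? The forecaster reasoned that two bonds would have to weaken in one transition state. It argued that the products would repay only part of that cost. The forecaster thought the polar C7-O4 would lengthen more willingly than C9-C3. It expected C9-C3 to resist stretching until the oxygen side had moved on. The forecaster reasoned that bond breaking would dominate, and that the transition state should sit roughly midway. The forecaster concluded that no intermediate would appear, so the path should run in a single stage.

A sceptic wants the terms fixed before any figure: unless something else is named, an energy here is an electronic energy at B3LYP-D3(BJ)/def2-SVP in the gas phase, and a barrier is counted from the minimum at the reactant end of the path. The bond orders are of Wiberg's kind, in the IAO basis.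

Where on the path does the transition state lie? The transition state comes at 51% of the stretch of the path in which the bonds change. And what do C9-C3 and C7-O4 look like at that point? 51% into the stretch of the path in which the bonds change, the electronic energy at B3LYP-D3(BJ)/def2-SVP in the gas phase stands at 32.3 kcal/mol above the minimum at the reactant end of the path; C9-C3 is 1.77 Å long (bond order 0.61), C7-O4 is 2.20 Å long (0.27). How far have the bond changes come there? The blind forecast that the transition state would be central holds: judged by how far the bond changes have come at the transition state, 53% on average (under 40% early, over 60% late), the transition state is central; the per cent of the stretch says where it lies on the way, which is another measure.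

How high is the climb to this point? The calculation gives a 39.5 kcal/mol barrier in electronic energy above the minimum at the reactant end of the path at ωB97M-V/def2-TZVP//B3LYP-D3(BJ)/def2-SVP in the gas phase. Beside it stands a 32.3 kcal/mol barrier in electronic energy above the minimum at the reactant end of the path at B3LYP-D3(BJ)/def2-SVP in the gas phase. The blind forecast of 33.0 kcal/mol for the barrier in electronic energy above the minimum at the reactant end of the path at B3LYP-D3(BJ)/def2-SVP in the gas phase was 0.7 kcal/mol too high, which counts as a hit.

Which of C7-O4 and C9-C3 moves sooner? The blind forecast that C7-O4 would change before C9-C3 along the path holds: along the path C7-O4 changes before C9-C3. C7-O4 is half changed at 38% of the stretch of the path in which the bonds change, and C9-C3 is half changed at 61% of that stretch.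

Do C7-O4 and C9-C3 change in one sweep, or in two separate stages? The blind forecast that the path would run in one stage holds: along the path the bonds change in one stage.

What is left of C9-C3 and C7-O4 at the close of the stretch? 100% into the stretch of the path in which the bonds change, the electronic energy at B3LYP-D3(BJ)/def2-SVP in the gas phase stands at 10.8 kcal/mol above the minimum at the reactant end of the path; C9-C3 is 2.39 Å long (bond order 0.08), C7-O4 is 2.51 Å long (0.02). At 100% of that stretch the path is not yet at its end: the energy there lies 19.8 kcal/mol above the minimum at the product end of the path. The step has a reaction energy of -9.0 kcal/mol in electronic energy between the minima at the two ends of the path at B3LYP-D3(BJ)/def2-SVP in the gas phase. At this level the step is downhill, so the guess that the products would repay only part of the cost of weakening the two bonds does not hold.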